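The diene `[CH2:9]=[CH:3]/[CH:5]=[CH:6]/[N:7](C)C` carries a dimethylamino group, through N7, on the chain end C6, while the other chain end, C9, is an unsubstituted methylene carbon. In the alkene `N#C/[CH:10]=[CH:1]\C#N` each of the two carbons C10 and C1 bears one cyano group. The product `C[N:7](C)[C@@H:6]1[CH:5]=[CH:3][CH2:9][C@@H:10](C#N)[C@H:1]1C#N` is a six-membered ring. C9-C10 forms and C6-C1 forms. C9-C3 drops to a single bond, C5-C6 drops to a single bond, and C3-C5 rises to a double bond. C10-C1 drops to a single bond. Six of the labelled atoms make up the ring at the exo transition state, and N7 stands outside it.

From the structures, the forecaster reasoned that the nitrogen lone pair pushes electron density into the diene while the cyano groups pull density out of the alkene. The frontier orbitals of the two partners should then lie close in energy, and the barrier was expected to stay below that of an unsubstituted pair. For the reaction energy, the forecaster argued that trading two pi bonds for two sigma bonds releases much energy. It reasoned that the lost conjugation of the cyano groups and of the amine takes part of this back, and that repulsion among the three neighbouring substituents should take back some further part.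

A convention comes before any energy: the level is ωB97M-V/def2-TZVP//B3LYP-D3(BJ)/def2-SVP in the gas phase and the energies are given in electronic energy, unless something else is named; a barrier is counted from the separated molecules. The saddle point then stands as a 9.9 kcal/mol barrier in electronic energy above the separated molecules at ωB97M-V/def2-TZVP//B3LYP-D3(BJ)/def2-SVP in the gas phase. The blind forecast of 10.0 kcal/mol for the barrier in electronic energy above the separated molecules at ωB97M-V/def2-TZVP//B3LYP-D3(BJ)/def2-SVP in the gas phase came out 0.1 kcal/mol too high, which counts as a hit. On the energy of the ring closure as a whole, the blind forecast of -34.0 kcal/mol for the reaction energy in electronic energy between the separate, relaxed molecules of the two sides at ωB97M-V/def2-TZVP//B3LYP-D3(BJ)/def2-SVP in the gas phase came out 8.1 kcal/mol too high.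

The same saddle point carries other numbers once the kind of energy is changed. With the vibrational ground level included, the calculation gives an 11.7 kcal/mol barrier in electronic energy with zero-point energy above the separated molecules at ωB97M-V/def2-TZVP//B3LYP-D3(BJ)/def2-SVP in the gas phase. The enthalpy of activation is the enthalpy of the transition state minus that of the reactants, thermal terms included. Here it amounts to an 11.1 kcal/mol barrier in enthalpy above the separated molecules at ωB97M-V/def2-TZVP//B3LYP-D3(BJ)/def2-SVP in the gas phase. The next kind is the free energy, with a 24.1 kcal/mol barrier in free energy (harmonic, 1 atm) above the separated molecules at ωB97M-V/def2-TZVP//B3LYP-D3(BJ)/def2-SVP in the gas phase. Another treatment of the low modes leads to a 25.2 kcal/mol barrier in free energy (low modes after Grimme, 1 atm) above the separated molecules at ωB97M-V/def2-TZVP//B3LYP-D3(BJ)/def2-SVP in the gas phase. A change of standard state on top of that leaves a 23.3 kcal/mol barrier in free energy (low modes after Grimme, 1 M) above the separated molecules at ωB97M-V/def2-TZVP//B3LYP-D3(BJ)/def2-SVP in the gas phase.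

The level of theory is the remaining choice: with the saddle point and the minima on both sides kept as optimised at B3LYP-D3(BJ)/def2-SVP, the barrier in electronic energy above the separated molecules in the gas phase comes to 3.6 kcal/mol at B3LYP-D3(BJ)/def2-SVP, 3.4 kcal/mol at PBE0-D3(BJ)/def2-TZVP, 7.8 kcal/mol at ωB97X-D/6-311+G(d,p), 9.4 kcal/mol at ωB97X-D/def2-TZVP and 9.9 kcal/mol at ωB97M-V/def2-TZVP. Against the level of the geometry itself, set against B3LYP-D3(BJ)/def2-SVP, PBE0-D3(BJ)/def2-TZVP//B3LYP-D3(BJ)/def2-SVP moves the barrier, counted from the separated molecules, by 0.2 kcal/mol, which counts as about the same, both in electronic energy in the gas phase. For the range-separated functional in its two basis sets, set against B3LYP-D3(BJ)/def2-SVP, ωB97X-D/6-311+G(d,p)//B3LYP-D3(BJ)/def2-SVP raises the barrier, counted from the separated molecules, by 4.2 kcal/mol, both in electronic energy in the gas phase, and set against B3LYP-D3(BJ)/def2-SVP, ωB97X-D/def2-TZVP//B3LYP-D3(BJ)/def2-SVP raises the barrier, counted from the separated molecules, by 5.8 kcal/mol, both in electronic energy in the gas phase.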